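Let's take one step today and ask what a barrier looks like when you change the level. Here it is: `CO[C:1]1=[N:6][C@H:2](COC(C)=O)[CH2:4]1>>CO[C:1](/[N:6]=[CH:2]\COC(C)=O)=[CH2:4]`. What sits on the reacting atoms? C1 carries a methoxy group and is double-bonded to N6. C2 carries an acetoxymethyl group and one hydrogen. C4 is a bare methylene, and N6 bears no substituent at all. The reactant has a four-membered ring, made up of C1, N6, C2 and C4, and the product has no ring there. What has to change? C4-C2 breaks. C4-C1 rises to a double bond, N6-C2 rises to a double bond, and C1-N6 drops to a single bond. The step drawn here, read from left to right, is a four-electron ring opening of a 1-azetine.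

The saddle point and the minima on both sides were optimised at B3LYP-D3(BJ)/def2-SVP. Every other level you meet today is a single point on those structures. So two questions are open. How high is the barrier at each level? And how far does the number differ from one level to the next?

One convention before any number: unless something else is named, an energy here is an electronic energy at B3LYP-D3(BJ)/def2-SVP in the gas phase, and a barrier is counted from the reactant at its lowest located minimum.

Take the shifts now, and begin with a new basis set under the same functional name. Going from B3LYP-D3(BJ)/def2-SVP to B3LYP-D3(BJ)/def2-TZVP//B3LYP-D3(BJ)/def2-SVP, in electronic energy in the gas phase, moves the barrier, counted from the reactant at its lowest located minimum, by 0.4 kcal/mol, which counts as about the same. Which level comes next? Going from B3LYP-D3(BJ)/def2-SVP to B3LYP/6-31G(d)//B3LYP-D3(BJ)/def2-SVP, in electronic energy in the gas phase, raises the barrier, counted from the reactant at its lowest located minimum, by 4.3 kcal/mol. Last, you change the functional and the basis set in one go: going from B3LYP-D3(BJ)/def2-SVP to M06-2X/6-311+G(d,p)//B3LYP-D3(BJ)/def2-SVP, in electronic energy in the gas phase, raises the barrier, counted from the reactant at its lowest located minimum, by 5.2 kcal/mol.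

And the barriers themselves? Start where the structures were found: the calculation gives a barrier of 38.0 kcal/mol in electronic energy above the reactant at its lowest located minimum at B3LYP-D3(BJ)/def2-SVP in the gas phase. In the same order as the shifts, next stands a barrier of 38.4 kcal/mol in electronic energy above the reactant at its lowest located minimum at B3LYP-D3(BJ)/def2-TZVP//B3LYP-D3(BJ)/def2-SVP in the gas phase. Then comes a barrier of 42.3 kcal/mol in electronic energy above the reactant at its lowest located minimum at B3LYP/6-31G(d)//B3LYP-D3(BJ)/def2-SVP in the gas phase. The list closes with a barrier of 43.2 kcal/mol in electronic energy above the reactant at its lowest located minimum at M06-2X/6-311+G(d,p)//B3LYP-D3(BJ)/def2-SVP in the gas phase.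

Now compare the two ends of the step, the ring and the open chain. Again you start where the structures were found, with a reaction energy of 4.3 kcal/mol in electronic energy between the separate, relaxed molecules of the two sides at B3LYP-D3(BJ)/def2-SVP in the gas phase. Next stands a reaction energy of 3.4 kcal/mol in electronic energy between the separate, relaxed molecules of the two sides at B3LYP-D3(BJ)/def2-TZVP//B3LYP-D3(BJ)/def2-SVP in the gas phase. Then comes a reaction energy of 6.0 kcal/mol in electronic energy between the separate, relaxed molecules of the two sides at B3LYP/6-31G(d)//B3LYP-D3(BJ)/def2-SVP in the gas phase. The last entry is a reaction energy of 8.1 kcal/mol in electronic energy between the separate, relaxed molecules of the two sides at M06-2X/6-311+G(d,p)//B3LYP-D3(BJ)/def2-SVP in the gas phase.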